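The bonds to make and break, read off `C[CH2:7][S:1][S@@:3](C1CCC1)=[O:6]>>C[CH:7]=[S:1].C1CC([S:3][OH:6])C1`: H7-O6 forms, H7-C7 breaks, S1-S3 breaks. As drawn, from left to right, this step is a syn elimination of a thiosulfinate over five centres, giving a thiocarbonyl compound and a sulfenic acid.

Going through the drawing atom by atom: C7 carries a methyl group and is bonded to S1, S1 is bonded to S3, and S3 carries a cyclobutyl ring and the oxygen O6. H7 starts on C7 and ends on O6. C7-S1 rises to a double bond. S3-O6 drops to a single bond. The two products are `C[CH:7]=[S:1]` and `[OH:6][S:3]C1CCC1`, and the four-membered ring stays on S3 throughout. At the saddle point the reacting atoms form a ring of five atoms: C7, S1, S3, O6 and H7.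

Where the geometries come from: the saddle point and the minima on both sides were optimised at B3LYP-D3(BJ)/def2-SVP. The other two levels, B3LYP/6-31G(d) and ωB97X-D/def2-TZVP, are single points on those geometries.

What I want to keep from this step: how high is the barrier at the level of the geometry? How far does that number differ at each single-point level? And how far does the reaction energy differ between them?

What follows is electronic energy at B3LYP-D3(BJ)/def2-SVP in the gas phase, with each barrier counted from the reactant at its lowest located minimum, wherever nothing else is named.

Shifts go down ahead of the barriers themselves, one level at a time. Start with the single point whose name begins like that of the geometry's level: going from B3LYP-D3(BJ)/def2-SVP to B3LYP/6-31G(d)//B3LYP-D3(BJ)/def2-SVP, in electronic energy in the gas phase, raises the barrier, counted from the reactant at its lowest located minimum, by 3.2 kcal/mol. Then the remaining single point: going from B3LYP-D3(BJ)/def2-SVP to ωB97X-D/def2-TZVP//B3LYP-D3(BJ)/def2-SVP, in electronic energy in the gas phase, raises the barrier, counted from the reactant at its lowest located minimum, by 11.5 kcal/mol.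

Now the barriers for this saddle point. In the same order of levels, the barrier in electronic energy above the reactant at its lowest located minimum in the gas phase, always with the saddle point and the minima on both sides as optimised at B3LYP-D3(BJ)/def2-SVP, comes to 20.2 kcal/mol at B3LYP-D3(BJ)/def2-SVP, 23.4 kcal/mol at B3LYP/6-31G(d) and 31.7 kcal/mol at ωB97X-D/def2-TZVP.

The reaction energies get their own paragraph, for the whole step from `CCS[S@](=O)C1CCC1` to the two products. For the step as drawn, the calculation gives a reaction energy of 16.8 kcal/mol in electronic energy between the separate, relaxed molecules of the two sides at B3LYP-D3(BJ)/def2-SVP in the gas phase. Next to that stands a reaction energy of 12.0 kcal/mol in electronic energy between the separate, relaxed molecules of the two sides at B3LYP/6-31G(d)//B3LYP-D3(BJ)/def2-SVP in the gas phase. Last comes a reaction energy of 22.7 kcal/mol in electronic energy between the separate, relaxed molecules of the two sides at ωB97X-D/def2-TZVP//B3LYP-D3(BJ)/def2-SVP in the gas phase.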